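`C[C:1]1=[CH:2][CH:3]=[C:8](c2ncco2)[CH2:10][S:7](=O)(=O)[CH2:6]1`

Notes to self on this ring. S7 carries two oxygens and sits between two methylene carbons, C6 and C10. C6 is bonded to C1, and C1 bears the methyl group. C10 is bonded to C8, and C8 bears the oxazole ring through the ring carbon between its oxygen and nitrogen. C2-C1 and C8-C3 are drawn double, with C3-C2 single between them, and the seven-membered ring closes through S7.

Written out with labels, the step is `C[C:1]1=[CH:2][CH:3]=[C:8](c2ncco2)[CH2:10][S:7](=O)(=O)[CH2:6]1>>C[C:1](/[CH:2]=[CH:3]\[C:8](c1ncco1)=[CH2:10])=[CH2:6].O=[S:7]=O`.

As drawn, from left to right, this step is a cheletropic loss of sulfur dioxide from a 2,7-dihydrothiepine 1,1-dioxide to a hexa-1,3,5-triene whose middle double bond is cis along the chain.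

What does the drawing demand? C10-S7 and C6-S7 break, and sulfur leaves with both of its oxygens. C10-C8 rises to a double bond, as do C1-C6 and C3-C2. C8-C3 and C2-C1 each drop to a single bond. The methyl group stays on C1 and the oxazole ring stays on C8.

From the structures one would expect the step to cost energy, because two strong carbon-sulfur bonds would be traded for pi bonds plus a stable, separate small molecule. The forecaster reasoned that the gain in conjugation and the opening of the ring would offset part of that cost. The forecaster expected a thermally accessible barrier. It reasoned, probably mistakenly, that a five-membered ring should have a higher one because the larger ring would allow a smoother departure; in practice the smaller ring, a sulfolene, tends to lose sulfur dioxide at least as readily.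

Now for the energies. What follows is electronic energy at ωB97M-V/def2-TZVP on geometries from B3LYP-D3(BJ)/def2-SVP in the gas phase wherever nothing else is named, with each barrier counted from the reactant at its lowest located minimum.

How high is the saddle point? The calculation arrives at a barrier in electronic energy above the reactant at its lowest located minimum at ωB97M-V/def2-TZVP//B3LYP-D3(BJ)/def2-SVP in the gas phase that comes to 38.5 kcal/mol. As to that climb, the blind forecast of 30.0 kcal/mol for the barrier in electronic energy above the reactant at its lowest located minimum at ωB97M-V/def2-TZVP//B3LYP-D3(BJ)/def2-SVP in the gas phase was 8.5 kcal/mol too low.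

Other levels next, on the same structures. The barrier in electronic energy above the reactant at its lowest located minimum in the gas phase, always with the saddle point and the minima on both sides as optimised at B3LYP-D3(BJ)/def2-SVP, comes to 22.3 kcal/mol at B3LYP-D3(BJ)/def2-SVP, 32.0 kcal/mol at M06-2X/6-311+G(d,p), 32.5 kcal/mol at ωB97X-D/6-311+G(d,p), 37.6 kcal/mol at ωB97X-D/def2-TZVP and 38.5 kcal/mol at ωB97M-V/def2-TZVP.

Shift by shift, in electronic energy in the gas phase, the change from B3LYP-D3(BJ)/def2-SVP to M06-2X/6-311+G(d,p)//B3LYP-D3(BJ)/def2-SVP raises the barrier, counted from the reactant at its lowest located minimum, by 9.7 kcal/mol. Next comes the second comparison: in electronic energy in the gas phase, the change from B3LYP-D3(BJ)/def2-SVP to ωB97X-D/6-311+G(d,p)//B3LYP-D3(BJ)/def2-SVP raises the barrier, counted from the reactant at its lowest located minimum, by 10.2 kcal/mol. The third runs the same way: in electronic energy in the gas phase, the change from B3LYP-D3(BJ)/def2-SVP to ωB97X-D/def2-TZVP//B3LYP-D3(BJ)/def2-SVP raises the barrier, counted from the reactant at its lowest located minimum, by 15.3 kcal/mol.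

Solvent goes last. Going from the gas phase to a conductor-like polarizable continuum model of toluene at B3LYP-D3(BJ)/def2-SVP, in electronic energy, moves the barrier, counted from the reactant at its lowest located minimum, by 0.5 kcal/mol, which counts as about the same. With the other model of that solvent, going from the gas phase to the SMD (solvation model based on density) continuum model of toluene at B3LYP-D3(BJ)/def2-SVP, in electronic energy, moves the barrier, counted from the reactant at its lowest located minimum, by 0.6 kcal/mol, which counts as about the same. For the second solvent, going from the gas phase to a conductor-like polarizable continuum model of acetonitrile at B3LYP-D3(BJ)/def2-SVP, in electronic energy, moves the barrier, counted from the reactant at its lowest located minimum, by 0.9 kcal/mol, which counts as about the same.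

Where does the step lead?

The path has a reaction energy of 23.5 kcal/mol in electronic energy between the minima at the two ends of the path at ωB97M-V/def2-TZVP//B3LYP-D3(BJ)/def2-SVP in the gas phase.

It also has a reaction energy of 14.1 kcal/mol in electronic energy between the minima at the two ends of the path at B3LYP-D3(BJ)/def2-SVP in the gas phase.

The step carries a reaction energy of 27.9 kcal/mol in electronic energy between the separate, relaxed molecules of the two sides at ωB97M-V/def2-TZVP//B3LYP-D3(BJ)/def2-SVP in the gas phase.

The blind forecast of 9.0 kcal/mol for the reaction energy in electronic energy between the separate, relaxed molecules of the two sides at ωB97M-V/def2-TZVP//B3LYP-D3(BJ)/def2-SVP in the gas phase was 18.9 kcal/mol too low.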